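`NC([CH:9]=[O:8])[CH:6](N)[OH:7]`

Which bonds change in this step, how far and which way is its barrier corrected, and what margin goes with a further step of its kind? The bonds change in a ring of six reacting atoms at the saddle point, running C6, H6, C9, O8, H7, O7, and the reaction as drawn is `NC([CH:9]=[O:8])[CH:6](N)[OH:7]>>NC([CH2:9][OH:8])[C:6](N)=[O:7]`. The bonds that change in this step: a carbon-hydrogen bond forms, a hydrogen-oxygen bond forms, a carbon-hydrogen bond breaks, a hydrogen-oxygen bond breaks, a carbon-oxygen single bond becomes a double bond and a carbon-oxygen double bond becomes a single bond; the members of its class, steps that start from one molecule, drawn from two public data sets and recomputed here, share this pattern. For the class it counts which bonds change and which of them share an atom, nothing else in the molecule; no member has more than 10 non-hydrogen atoms. The reactant is an open chain of three carbons. At one end stands C9, an aldehyde carbon with one hydrogen of its own and a double bond to O8. At the other end stands C6, which bears an amino group, the hydrogen H6 and the hydroxyl oxygen O7, and O7 bears H7. Between C6 and C9 stands a carbon with the other amino group and one hydrogen. In the step C6-H6 breaks and C9-H6 forms, which takes H6 from C6 to C9. O7-H7 breaks and O8-H7 forms, which takes H7 from O7 to O8. C6-O7 rises to a double bond and C9-O8 drops to a single bond. New in the product are an amide group at C6, where O7 is now a carbonyl oxygen beside the amino group, and a primary alcohol at C9, which bears two hydrogens and the hydroxyl oxygen O8. B3LYP-D3(BJ)/def2-SVP, gas phase, for energies, geometries and harmonic frequencies alike; in this class one molecule passes through the saddle point, and both barriers count from the minimum at the reactant end of the path. Vibrations keep half a quantum each even at absolute zero: the zero-point energy; its change on the way to the saddle point goes into the barrier. A correction of -3.5 kcal/mol leads from this step's barrier of 43.7 kcal/mol in electronic energy to 40.2 kcal/mol with zero-point energy. The class is counted over 76 steps: their median correction is -4.2 kcal/mol, and four in five of them fall between -5.1 kcal/mol and -3.3 kcal/mol; the step told here lies inside that range. A margin of 0.9 kcal/mol around the electronic barrier less 4.2 kcal/mol took in at least four in five of these steps: keep it for a further step. For this step the median correction gives 39.5 kcal/mol, the computed barrier 40.2 kcal/mol: a gap of 0.7 kcal/mol, inside the margin.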